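How far along its path from reactant to product does the saddle point of the step `c1ccc(C[C@H:8]([CH:3]=[CH2:6])[O:7][C:4]#[N:2])cc1>>c1ccc(C/[CH:8]=[CH:3]\[CH2:6][N:2]=[C:4]=[O:7])cc1` lie, and where does it stand among the steps of its class?

The ring of atoms in which the bonds change runs N2, C4, O7, C8, C3, C6 and back to N2; these six reacting atoms form that ring at the saddle point. The step drawn here, read from left to right, is a [3,3]-sigmatropic rearrangement of an allylic cyanate or thiocyanate to an isocyanate or isothiocyanate.

The reactant, `[CH2:6]=[CH:3][C@@H:8](Cc1ccccc1)[O:7][C:4]#[N:2]`, is an allylic cyanate. O7 links the cyano group, in which C4 and N2 share a triple bond, to C8, the allylic carbon. Besides O7, C8 bears one hydrogen, a benzyl group and the vinyl group made up of C3 and C6, and it is drawn as a stereocentre of one definite configuration. The methylene of the benzyl group stands next to C8 and carries an unsubstituted phenyl ring. C3 bears one hydrogen, and C6 is a terminal methylene with no substituent. C4 bears no hydrogen and is bonded to O7 and N2 alone, and N2 is bonded to C4 alone.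

The product, `[O:7]=[C:4]=[N:2][CH2:6]/[CH:3]=[CH:8]\Cc1ccccc1`, is an isocyanate. N2 is now bonded to C6 and to C4, and C4 has double bonds to N2 and to O7. C6 is a methylene between N2 and C3. C3 and C8 are the two carbons of an alkene, drawn cis, each with one hydrogen, and C8 is no longer a stereocentre. The benzyl group stays on C8 throughout.

Six bonds change in the same step. The new bond N2-C6 forms and O7-C8 breaks. C4-O7 rises to a double bond, and C8-C3 rises to a double bond. N2-C4 drops to a double bond, and C3-C6 drops to a single bond. The allyl unit thus changes its point of attachment from C8 to C6, and the cyanate unit changes its point of attachment from O7 to N2.

Energies are electronic, at B3LYP-D3(BJ)/def2-SVP in the gas phase, counted from the minimum at the reactant end of the path; how far a bond has come means the share made of its change in Wiberg bond order between the path's two ends. The barrier comes to 13.3 kcal/mol, the reaction energy to -29.6 kcal/mol. The saddle point has N2-C6 at 2.44 Å (bond order 0.18) and O7-C8 at 2.06 Å (bond order 0.32). At the saddle point the two forming and breaking bonds have come 40% of their way on the mean; its class, 162 steps computed alike, has a median of 38%, with eight of ten from 34% to 41%: this step lies at the upper edge of that span, within a point of its end. Of these steps the half with a reaction energy of -29.8 kcal/mol or under has its saddle points at a median of 36%, the other half at 40%: in this class the bonds have come less far at the saddle points of the more downhill steps; this step is of the less downhill half. Three classes, computed alike and ordered by their median reaction energies, each with that median and, behind it, the median of how far the bonds have come at its saddle points: 120 steps of the kind a 1,3-dipolar cycloaddition of an azomethine imine to an alkene: -37.5 kcal/mol, 31%; this step's own class, 162 steps: -29.8 kcal/mol, 38%; 210 steps of the kind a Diels-Alder reaction of an azine with an alkene: -7.0 kcal/mol, 42%. In this step's class the bonds have come within 4 points of the class's median in eight of ten or more of the steps: so much to allow for on a next step of the class; less far the more downhill that next step is. At the more reliable ωB97M-V/def2-TZVP the median reaction energy for the Diels-Alder reaction of an azine with an alkene would be about -13 kcal/mol in place of -7.0 kcal/mol.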